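`O=[C:8]=[C:2](Cl)Cl.CC(=O)OCC[C:7]#[CH:1]`

Notes to self, so I can pick this one up again cold. Start with who sits where. In the smaller partner, C2 carries two chlorines and is double-bonded to C8, and C8 carries the oxygen. In the other partner, C1 is the alkyne end and carries one hydrogen, while C7 carries a chain of two methylene groups that ends at the oxygen of an ester group. Written out, the step is `O=[C:8]=[C:2](Cl)Cl.CC(=O)OCC[C:7]#[CH:1]>>CC(=O)OCC[C:7]1=[CH:1][C:2](Cl)(Cl)[C:8]1=O`.

The step drawn here, read from left to right, is a [2+2] cycloaddition of a ketene with an alkyne to a cyclobutenone.

Reading the drawing: two bonds form, C2-C1 and C8-C7. C2-C8 drops to a single bond. C7-C1 is drawn triple on the left and double on the right. The product `CC(=O)OCC[C:7]1=[CH:1][C:2](Cl)(Cl)[C:8]1=O` has a four-membered ring running C7, C1, C2, C8, with the oxygen still on C8, both chlorines still on C2, and the chain still on C7.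

The saddle point and the minima on both sides were optimised at B3LYP-D3(BJ)/def2-SVP, and every other level here is a single point on those structures. The level is B3LYP-D3(BJ)/def2-SVP in the gas phase, the energies are given in electronic energy and a barrier is counted from the separated molecules, unless something else is named. So what is open? How high is the barrier at the level of the geometry? What do PBE0-D3(BJ)/def2-TZVP and ωB97X-D/6-311+G(d,p) give for the same saddle point? And how far do those numbers lie from the geometry's own level?

The optimised saddle point comes with a barrier that comes to 8.4 kcal/mol in electronic energy above the separated molecules at B3LYP-D3(BJ)/def2-SVP in the gas phase. Next, from the single points, comes a barrier that comes to 10.3 kcal/mol in electronic energy above the separated molecules at PBE0-D3(BJ)/def2-TZVP//B3LYP-D3(BJ)/def2-SVP in the gas phase. The third entry for this saddle point is a barrier that comes to 15.5 kcal/mol in electronic energy above the separated molecules at ωB97X-D/6-311+G(d,p)//B3LYP-D3(BJ)/def2-SVP in the gas phase.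

Now the product side of the step, in the same order of levels. The optimised minima give a reaction energy of -60.0 kcal/mol in electronic energy between the separate, relaxed molecules of the two sides at B3LYP-D3(BJ)/def2-SVP in the gas phase. The next single point gives a reaction energy of -61.5 kcal/mol in electronic energy between the separate, relaxed molecules of the two sides at PBE0-D3(BJ)/def2-TZVP//B3LYP-D3(BJ)/def2-SVP in the gas phase. The last entry here is a reaction energy of -60.0 kcal/mol in electronic energy between the separate, relaxed molecules of the two sides at ωB97X-D/6-311+G(d,p)//B3LYP-D3(BJ)/def2-SVP in the gas phase.

Back to the barrier, this time measured against the geometry's own level. Taking the hybrid with the triple-zeta basis set named in its label, going from B3LYP-D3(BJ)/def2-SVP to PBE0-D3(BJ)/def2-TZVP//B3LYP-D3(BJ)/def2-SVP, in electronic energy in the gas phase, raises the barrier, counted from the separated molecules, by 1.9 kcal/mol. For the remaining level, going from B3LYP-D3(BJ)/def2-SVP to ωB97X-D/6-311+G(d,p)//B3LYP-D3(BJ)/def2-SVP, in electronic energy in the gas phase, raises the barrier, counted from the separated molecules, by 7.1 kcal/mol.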